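The first thing the forecaster pictured on seeing `CC(C)[C:3]1=[CH:9][CH2:5][C:4](=[O:7])[C@@H:8]1C>>CC(C)/[C:3]([CH:9]=[CH2:5])=[CH:8]\C.[C-:4]#[O+:7]` was a five-membered ring handing back its carbonyl carbon as carbon monoxide.

The step drawn here, read from left to right, is a cheletropic loss of carbon monoxide from a cyclic ketone to a diene.

Read the left side the way you would read any starting material. The ketone sits in a five-membered ring. Walking round from the carbonyl carbon C4, one meets C5, a plain methylene carbon, then C9 and C3, joined by the ring double bond, then C8, which closes back onto C4. O7 is the ketone oxygen on C4. C3 bears the isopropyl group, C8 bears a methyl group and one hydrogen, and C9 bears one hydrogen. C8 is a stereocentre on the left and a double-bond carbon on the right.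

The right side holds an open chain and carbon monoxide. The chain runs from the methylene end C5 through C9 and C3 to C8 and its methyl group, so the four diene carbons are C5, C9, C3 and C8. Two bonds break, C5-C4 and C8-C4. C5-C9 rises to a double bond, C3-C8 rises to a double bond, and C9-C3 drops to a single bond. C4 and O7 leave as one unit, drawn with a triple bond between them.

From the drawing alone, a chemist has three things to estimate: the height of the climb, the lengths of the two stretching bonds at its top, and the look of the transition state.

The forecaster reasoned that two bonds to one carbonyl carbon would have to stretch at the same moment. It expected the payback from the new triple bond and the conjugated diene to arrive late. It reasoned that this mismatch should set the height of the barrier. It expected the methyl group on C8 and the isopropyl group on C3 to bring that barrier down somewhat.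

The forecaster judged that C8 was tertiary and C5 only secondary. It expected C8-C4 to stand longer than C5-C4 at the transition state. The forecaster pictured the ring bonds as partway broken and the carbon monoxide as partly formed at that point. It concluded that the transition state would be central.

Now for the energies. Unless something else is named, an energy here is an electronic energy at ωB97M-V/def2-TZVP on geometries from B3LYP-D3(BJ)/def2-SVP in the gas phase, and a barrier is counted from the reactant at its lowest located minimum. The overall balance of the step comes to a reaction energy of 29.3 kcal/mol in electronic energy between the separate, relaxed molecules of the two sides at ωB97M-V/def2-TZVP//B3LYP-D3(BJ)/def2-SVP in the gas phase. For the climb itself, the calculation gives a barrier of 56.6 kcal/mol in electronic energy above the reactant at its lowest located minimum at ωB97M-V/def2-TZVP//B3LYP-D3(BJ)/def2-SVP in the gas phase. The blind forecast of 47.0 kcal/mol for the barrier in electronic energy above the reactant at its lowest located minimum at ωB97M-V/def2-TZVP//B3LYP-D3(BJ)/def2-SVP in the gas phase lies 9.6 kcal/mol under the calculated value.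

Next come the two bonds that have to go. In the ring, the calculation has C5-C4 at 1.53 Å at the reactant end of the path and C8-C4 at 1.54 Å. Along the path, the first of these reaches C5-C4 at 2.12 Å at the transition state. The forecast of 2.10 Å for C5-C4 is 0.02 Å shorter than the calculated value and counts as a hit. The other ring bond at C4 comes to C8-C4 at 2.10 Å. The forecast of 2.30 Å for C8-C4 is 0.20 Å longer than the calculated value.

Bond orders are the next thing to look at. The bond orders are of Wiberg's kind, in the IAO basis and the charges are IAO charges, at B3LYP-D3(BJ)/def2-SVP. The bond order of C5-C4 at the transition state, 0.41, and that of C8-C4, 0.41, are about the same. Around the four diene carbons, the calculation has a C5-C9 bond order of 1.43 at the transition state, a C3-C8 bond order of 1.36 and a C9-C3 bond order of 1.40. The link between the carbon and oxygen of the departing unit shows a C4-O7 bond order of 2.23. The carbonyl carbon goes from C4 with a charge of 0.39 e at the reactant end of the path to C4 with a charge of 0.20 e at the transition state.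

How does the path get there? The path runs in one stage, and along the path C5-C4 and C8-C4 change together. C5-C4 stands at 58% of its change in bond order at the transition state, and C8-C4 stands at 57% of its change in bond order. On average the two breaking bonds stand at 58% of their change in bond order, and C5-C4 and C8-C4 are about equally far along at the transition state. The blind forecast that the transition state would be central holds: the transition state is central.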